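Look at the two molecules before anything else. The three-atom partner is `[CH:2]#[N+:4][CH2-:5]`. Its end C2 carries one hydrogen and is drawn with a triple bond to N4, which bears the formal positive charge. Its other end, C5, is a methylene carbon with the formal negative charge. The ring partner is `C[C:1]1=[CH:6]C1`, a three-membered ring with one double bond, C1-C6. What sits on that double bond? C1 bears the methyl group, C6 bears only a hydrogen. The two ends of each partner are unlike, so there are two ways to lay one across the other.

Which bonds does each way make? On path 2, C2-C6 forms and C5-C1 forms, and the product is `C[C@:1]12[CH2:5][N:4]=[CH:2][C@H:6]1C2`: the methylene carbon ends up on the methyl-bearing ring carbon. On path 1, C2-C1 forms and C5-C6 forms, and the product is `C[C@]12C=NC[C@H]1C2`: here the methine carbon is joined to the methyl-bearing carbon. In both cases the ring double bond drops to a single bond, the C2-N4 triple bond drops to a double bond, and a five-membered ring is fused onto the small one.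

What would you expect from the drawings alone? The forecaster pictured C5 as the nucleophilic end of the three-atom partner and C2 as its electrophilic end, which is probably mistaken: in this nitrile ylide the more nucleophilic end is usually taken to be C2. It reasoned, mistakenly, that attack of C5 on the unsubstituted C6 would leave positive character on C1, where the methyl group should stabilise it; attack by a nucleophile would leave negative character there. On those premises the reverse pairing was thought to be electronically mismatched, and the forecaster thought the methylene end would also find less room at the methyl-bearing carbon. The forecaster expected that path 1 would have the lower barrier.

A word on conventions: barriers are counted from the separated molecules; unless something else is named they are given in electronic energy, in the gas phase, at ωB97M-V/def2-TZVP//B3LYP-D3(BJ)/def2-SVP. On the barriers, the blind forecast that path 1 would have the lower barrier does not hold: the barrier in electronic energy above the separated molecules at ωB97M-V/def2-TZVP//B3LYP-D3(BJ)/def2-SVP in the gas phase on path 2, 5.2 kcal/mol, and that on path 1, 4.8 kcal/mol, are about the same.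

Now follow each path to its saddle point. One more convention is needed here: by bond order is meant the Wiberg bond order in the IAO basis, by charge the IAO charge, at B3LYP-D3(BJ)/def2-SVP. How long are the new bonds on path 2? The optimised structure has lengths of 2.50 Å for C2-C6 and 2.52 Å for C5-C1 at the transition state of path 2, and C2-C6 and C5-C1 are about equally far along at the transition state of path 2. On path 1 the calculation finds lengths of 2.49 Å for C2-C1 and 2.53 Å for C5-C6 at the transition state of path 1, and at the transition state of path 1, C2-C1 and C5-C6 are about equally far along. As to where these points lie along the way, the transition state is early in both paths.

Where do the two saddle points differ in charge? Start with the three-atom partner: the two paths are about the same in the charge on C2 and the charge on C5, all at the transition state. That leaves the two ring carbons. Path 2 shows -0.02 e on C1 at the transition state of path 2 and -0.17 e on C6. Path 1 shows 0.02 e on C1 at the transition state of path 1 and -0.21 e on C6.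

And what of the products? Between the two sides, the reaction energy in electronic energy between the separate, relaxed molecules of the two sides at ωB97M-V/def2-TZVP//B3LYP-D3(BJ)/def2-SVP in the gas phase on path 2, -100.6 kcal/mol, and that on path 1, -100.4 kcal/mol, are about the same.

You may also ask how the barriers look at the level of the geometries themselves. There, the barrier in electronic energy above the separated molecules at B3LYP-D3(BJ)/def2-SVP in the gas phase on path 2, 2.9 kcal/mol, and that on path 1, 2.6 kcal/mol, are about the same.

Back to the fork, then, and to the gap between its two arms: the barrier in electronic energy above the separated molecules at ωB97M-V/def2-TZVP//B3LYP-D3(BJ)/def2-SVP in the gas phase of path 1 and that of path 2 lie 0.4 kcal/mol apart, which counts as about the same. For the verdict, path 1 and path 2 lie too close to name a winner.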